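`C[N+:7](=[CH2:4])[CH2-:5].CC[CH:6]=[C:1](C)C`

Five atoms make up the ring in which the bonds change: C4, N7 and C5 from one partner, C6 and C1 from the other. The reaction as drawn is `C[N+:7](=[CH2:4])[CH2-:5].CC[CH:6]=[C:1](C)C>>CC[C@H:6]1[CH2:4][N:7](C)[CH2:5][C:1]1(C)C`. The step drawn here, read from left to right, is a 1,3-dipolar cycloaddition of an azomethine ylide to an alkene.

The ylide `[CH2:4]=[N+:7]([CH2-:5])C` is a chain of three atoms with N7 in the middle. N7 carries a methyl group and the formal positive charge, it is double-bonded to C4, and the formal negative charge sits on C5. C4 and C5 are both methylene ends. The alkene `CC[CH:6]=[C:1](C)C` has an ethyl group and a hydrogen on C6, and two methyl groups on C1. The two ends of its double bond are different. On the right stands `CC[C@H:6]1[CH2:4][N:7](C)[CH2:5][C:1]1(C)C`, a five-membered ring with no formal charges, in which N7 keeps its methyl group. C6 is a stereocentre there, and C1 has no hydrogen on either side of the arrow.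

Two bonds form, C4-C6 and C5-C1. Each of them ends on a methylene carbon of the chain: C4 goes to C6, the carbon with the ethyl group, and C5 goes to C1, the carbon with the two methyl groups. C4-N7 drops to a single bond, and C6-C1 drops to a single bond as well. N7-C5 is drawn single on both sides. The transition state has the endo shape, with the ethyl group as the reference.

Now to the calculated path. Unless something else is named, an energy here is an electronic energy at B3LYP-D3(BJ)/def2-SVP in the gas phase and a barrier is counted from the complex of the two partners. The bond orders are of Wiberg's kind, in the IAO basis. The atoms to watch are C4 with C6 and C5 with C1. The point at 25% of the stretch of the path in which the bonds change has an electronic energy at B3LYP-D3(BJ)/def2-SVP in the gas phase of 4.9 kcal/mol above the complex of the two partners, with 2.60 Å for C4-C6 (bond order 0.15), 2.63 Å for C5-C1 (0.14).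

Where does the transition state lie? The transition state comes at 36% of the stretch of the path in which the bonds change. How high is that top? The calculation gives a barrier of 5.7 kcal/mol above the complex of the two partners, in electronic energy at B3LYP-D3(BJ)/def2-SVP in the gas phase. Beside it stands a barrier of 8.1 kcal/mol above the complex of the two partners, in electronic energy at ωB97M-V/def2-TZVP//B3LYP-D3(BJ)/def2-SVP in the gas phase. How far have the two forming bonds come at that top? At the transition state the two forming bonds stand, on average, at 25% of their change in bond order; under 40% counts as early and over 60% as late, so it is early; the per cent of the stretch measures something else, the place on the way.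

Do C4-C6 and C5-C1 change together, or one after the other? Along the path C4-C6 and C5-C1 change together. C4-C6 reaches half of its change at 53% of the stretch of the path in which the bonds change, and C5-C1 reaches half of its change at 54% of that stretch.

Stay with C4-C6 and C5-C1 for the next look. The point at 74% of the stretch of the path in which the bonds change has an electronic energy at B3LYP-D3(BJ)/def2-SVP in the gas phase of 17.0 kcal/mol below the complex of the two partners, with 1.96 Å for C4-C6 (bond order 0.79), 1.99 Å for C5-C1 (0.75). The path goes on beyond the point at 74% of that stretch: the energy there is still 43.3 kcal/mol above the minimum at the product end of the path. The step comes out with a -60.3 kcal/mol reaction energy between the minima at the two ends of the path, in electronic energy at B3LYP-D3(BJ)/def2-SVP in the gas phase.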